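A forecaster given only the structures could see which atoms are joined, which bonds the step changes, the level and the medium; it could see no number from the calculation, neither an energy nor a length. The reaction as drawn is `C1CC1[N+:3](=[CH2:5])[O-:4].C1C[CH:1]=[CH:9]O1>>C1C[C@H:1]2[O:4][N:3](C3CC3)[CH2:5][C@H:9]2O1`. The step drawn here, read from left to right, is a 1,3-dipolar cycloaddition of a nitrone to an alkene. In the drawing, partner A is `[CH2:5]=[N+:3]([O-:4])C1CC1`, which bears N3, O4 and C5, and partner B is `[CH:1]1=[CH:9]OCC1`, which bears C1 and C9.

Partner A carries a cyclopropyl ring on N3, with a formal positive charge on N3 and a formal negative charge on O4, and C5 is a methylene end double-bonded to N3. Partner B is a ring of five atoms in which C9 is joined to the ring oxygen and C1 to a ring methylene. Across the step, C5-C9 and O4-C1 form, so a new ring of five atoms closes on C9-C1. C5-N3 and C9-C1 each drop to a single bond.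

The forecaster reasoned that the ring oxygen would push electron density onto C1, and that partner B would be nucleophilic at that carbon. The forecaster thought that the bare methylene end C5 would be the more electrophilic terminus of partner A. It expected only mild asynchrony, with C5-C9 somewhat more advanced than O4-C1. The forecaster expected both forming distances to stay close to each other, with O4-C1 the longer of the two. The forecaster pictured both partners as still close to their starting shapes, and it concluded that the transition state would be central. The forecaster inferred its barrier from the open methylene end and the cyclic form of partner B.

The calculation can now be taken up item by item, beginning with the energy. The setting, unless another is named: electronic energy, ωB97M-V/def2-TZVP//B3LYP-D3(BJ)/def2-SVP, the gas phase, with a barrier measured from the separated molecules. For the height of the climb, the barrier in electronic energy above the separated molecules in the gas phase, always with the saddle point and the minima on both sides as optimised at B3LYP-D3(BJ)/def2-SVP, comes to 9.8 kcal/mol at B3LYP-D3(BJ)/def2-SVP, 14.7 kcal/mol at B3LYP-D3(BJ)/def2-TZVP, 14.2 kcal/mol at M06-2X/6-311+G(d,p), 15.1 kcal/mol at ωB97X-D/6-311+G(d,p) and 15.2 kcal/mol at ωB97M-V/def2-TZVP. The blind forecast of 13.5 kcal/mol for the barrier in electronic energy above the separated molecules at ωB97M-V/def2-TZVP//B3LYP-D3(BJ)/def2-SVP in the gas phase turned out 1.7 kcal/mol too low, which counts as a hit. Beyond the saddle point lies a -37.0 kcal/mol reaction energy in electronic energy between the separate, relaxed molecules of the two sides at ωB97M-V/def2-TZVP//B3LYP-D3(BJ)/def2-SVP in the gas phase. The two partners pay for reaching the saddle point in distortion: the electronic distortion energy of partner A at B3LYP-D3(BJ)/def2-SVP in the gas phase, 15.2 kcal/mol, is larger than that of partner B, 9.9 kcal/mol. The contact itself contributes an electronic interaction energy of -15.2 kcal/mol between the two distorted partners at the transition state at B3LYP-D3(BJ)/def2-SVP in the gas phase. Leaving the gas phase changes the climb as well. The barrier, counted from the separated molecules, rises by 1.6 kcal/mol on the way from the gas phase into the SMD (solvation model based on density) continuum model of toluene, at B3LYP-D3(BJ)/def2-SVP, in electronic energy. The barrier, counted from the separated molecules, rises by 2.3 kcal/mol on the way from the gas phase into the SMD (solvation model based on density) continuum model of acetonitrile, at B3LYP-D3(BJ)/def2-SVP, in electronic energy.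

At the saddle point itself, the optimised structure has C5-C9 measuring 2.12 Å at the transition state. The forecast of 2.18 Å for C5-C9 turned out 0.06 Å too long, which counts as a hit. For the carbon-oxygen bond, the same geometry shows O4-C1 measuring 2.14 Å. The forecast of 2.30 Å for O4-C1 turned out 0.16 Å too long. The product end of the path has C5-C9 measuring 1.55 Å at the product end of the path and O4-C1 measuring 1.44 Å.

The remaining question is how far the bonds have come, and here the bond orders are of Wiberg's kind, in the IAO basis and the charges are IAO charges, at B3LYP-D3(BJ)/def2-SVP. The saddle point carries a bond order of 0.42 for C5-C9 at the transition state and a bond order of 0.33 for O4-C1. Among the older bonds, the same structure has a bond order of 1.32 for C5-N3, a bond order of 1.43 for C9-C1 and a bond order of 1.21 for N3-O4. C5-C9 stands at 44% of its change in bond order, and O4-C1 stands at 36% of its change in bond order. On average the two forming bonds stand at 40% of their change in bond order. The blind forecast that the transition state would be central does not hold: the transition state is early.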